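The forecaster could see the structures and the list of bonds that change, along with the level, the medium and what was asked, and it could see no number from the calculation. The step as drawn is `O=[C:6]1[CH2:2][C:4](Cl)=[C:9](C(F)(F)F)[CH2:7][O:3]1>>O=[C:6]=[O:3].FC(F)(F)[C:9]([C:4](Cl)=[CH2:2])=[CH2:7]`. The step drawn here, read from left to right, is a retro-hetero-Diels-Alder loss of carbon dioxide from a 3,6-dihydro-2-pyranone to a diene.

Reading the drawing myself: the ring has six atoms, C6, C2, C4, C9, C7 and O3 in that order. C6 is the carbonyl carbon, C4 carries the chlorine, C9 carries the trifluoromethyl group, and C2 and C7 are the two methylene carbons flanking the C4-C9 double bond. Two bonds break, C2-C6 and C7-O3, and C6 leaves with O3 and the carbonyl oxygen as carbon dioxide. O3-C6 rises to a double bond. C2-C4 and C9-C7 each rise to a double bond, and C4-C9 drops to a single bond.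

The forecaster reasoned that the chlorine next to C2 should ease the C2-C6 cleavage. It reasoned that the trifluoromethyl group next to C7 should disfavor positive character at C7. It thought carbon-oxygen bonds of this type the weaker and more stretchable partner. The forecaster argued that a carbon-carbon bond needs a larger elongation to reach the same degree of cleavage. It concluded that C7-O3 would be stretched less in absolute terms than C2-C6, and it guessed a length for each. The forecaster pictured both bonds roughly equally broken at the top, and it concluded that the transition state would be central. The forecaster inferred a value for the barrier from how reluctant carbon dioxide extrusions seemed to it.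

Now the calculation, bond by bond, beginning with the carbon-carbon bond. The optimised path shows a C2-C6 distance of 1.52 Å at the reactant end of the path and a C2-C6 distance of 1.80 Å at the transition state. The forecast of 2.22 Å for C2-C6 was 0.42 Å too long.

The carbon-oxygen bond comes next. For this bond the optimised structures have a C7-O3 distance of 1.42 Å at the reactant end of the path and a C7-O3 distance of 2.14 Å at the transition state. Concerning that length, the forecast of 2.05 Å for C7-O3 was 0.09 Å too short, which counts as a hit. The guess that C7-O3 would be stretched less than C2-C6 did not hold.

By bond order is meant the Wiberg bond order in the IAO basis, by charge the IAO charge, at B3LYP-D3(BJ)/def2-SVP. C2-C6 has made 40% of its change in bond order at the transition state, while C7-O3 has made 69% of its change in bond order. The two bonds are thus less equally broken than the forecaster pictured. On average the two breaking bonds stand at 54% of their change in bond order. On the position along the path, the blind forecast that the transition state would be central holds: the transition state is central. The path runs in one stage. Along the path C7-O3 changes before C2-C6, and C7-O3 is further along than C2-C6 at the transition state. The bond order of C2-C6 at the transition state, 0.58, is larger than that of C7-O3, 0.29. Around the ring, the bonds that end up double carry a C2-C4 bond order of 1.31 at the transition state, a C9-C7 bond order of 1.49 and an O3-C6 bond order of 1.52. The bond drawn double in the ring carries a C4-C9 bond order of 1.31. The optimised structure has a single imaginary frequency of 564i cm-1. C2-C6 makes up 63% of the stretching of the two breaking bonds in the imaginary mode, and C7-O3 makes up 37% of the stretching of the two breaking bonds in the imaginary mode.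

Last comes the energy. The level is PBE0-D3(BJ)/def2-TZVP//B3LYP-D3(BJ)/def2-SVP in the gas phase and the energies are given in electronic energy, unless something else is named; a barrier is counted from the minimum at the reactant end of the path. The step as a whole comes with a 3.3 kcal/mol reaction energy in electronic energy between the minima at the two ends of the path at PBE0-D3(BJ)/def2-TZVP//B3LYP-D3(BJ)/def2-SVP in the gas phase. Opening the ring costs, in the calculation, a barrier of 42.5 kcal/mol in electronic energy above the minimum at the reactant end of the path at PBE0-D3(BJ)/def2-TZVP//B3LYP-D3(BJ)/def2-SVP in the gas phase. The blind forecast of 41.0 kcal/mol for the barrier in electronic energy above the minimum at the reactant end of the path at PBE0-D3(BJ)/def2-TZVP//B3LYP-D3(BJ)/def2-SVP in the gas phase was 1.5 kcal/mol too low, which counts as a hit. On the same geometries the more reliable ωB97M-V/def2-TZVP gives this step a reaction energy of -1.6 kcal/mol. In electronic energy the step then lies too near zero to be called uphill or downhill.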